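`c1ccc(cc1N(C(C)=O)C)-n1c2c([c:3]([Cl:5])nc(n2)C)nc1.C[NH:9]C`

The bonds at issue are C3-N9 and C3-Cl5, in the reaction `c1ccc(cc1N(C(C)=O)C)-n1c2c([c:3]([Cl:5])nc(n2)C)nc1.C[NH:9]C>>c1cc(N(C(C)=O)C)cc(c1)-n1c2nc(n[c:3](c2nc1)[NH+:9](C)C)C.[Cl-:5]`. C3-N9 is the new bond; C3-Cl5 breaks. In kind, the step is an attack by a neutral amine on a chlorine-bearing heteroaryl carbon. The ring that bears chlorine has six atoms, two of them nitrogen, and shares an edge with a five-membered ring. In the substrate C3 carries the chlorine, and N9 of the dimethylamine is neutral, with one hydrogen and two methyl groups. On the product side N9 keeps that hydrogen and those methyl groups, bears a positive formal charge and is bonded to C3, while chlorine stands apart as chloride. Two neutral molecules thus give two ions.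

How high is the barrier of this step? In which kind of energy is it quoted, and from which zero is it counted? Does one saddle point carry one number, or several?

Throughout, counting starts at the separate molecules, with gas-phase electronic energy, unless noted. Coordinates and energies are those of a neural network potential, OrbMol v2. The calculation gives this step a barrier of 11.6 kcal/mol in electronic energy above the separate molecules. The path was traced from a single starting conformer.

Next comes the kind of energy, which moves from bare electronic energy to free energy. In the treatment of low modes after Grimme, the entropy of each vibration lies between that of a harmonic oscillator and that of a free rotor, the softer the vibration the closer to the rotor, while zero-point energy and enthalpy stay harmonic. The barrier from the separated molecules goes up by 14.4 kcal/mol once free energy (low modes treated after Grimme, 1 atm and 298 K) replaces electronic energy. The same saddle point then carries a barrier of 26.0 kcal/mol in free energy above the separate molecules.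

A second question concerns the zero. From where is the barrier counted? Two partners can be taken as separate molecules or as the bound pair that they form. Counting from the complex of both partners instead of the separated molecules puts 7.4 kcal/mol on the electronic barrier. The step then shows a barrier of 19.0 kcal/mol in electronic energy above the complex of both partners. Its free-energy counterpart is a barrier of 21.2 kcal/mol in free energy above the two partners' complex.

Where the step leads remains to be said. This step has a reaction energy of 8.1 kcal/mol in electronic energy from one end of the path to the other, with the products still together as an ion pair (the zero here is the complex, not the separate molecules). The potential stands in for ωB97M-V in def2-TZVPD. The energy of the saddle point was lowered by three tenths of a kcal/mol, a correction fitted to DFT on similar steps.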